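Which bonds change in the step `C[c:1]1[cH:9][cH:8]c(=O)o[cH:3]1.CC(C)(C)[C:5]#[CH:6]>>CC(C)(C)[C:5]1=[CH:6][C@@H:8]2C(=O)O[C@H:3]1[C:1](C)=[CH:9]2`, and how high is its barrier?

As drawn, from left to right, this step is a Diels-Alder reaction of a 2-pyrone with an alkyne.

Two bonds have to be made, C8-C6 and C3-C5, and none has to be broken outright; four others change their order. The ring molecule is a six-membered ring of five carbons and one oxygen. Its drawn double bonds are C8-C9 and C1-C3, with C9-C1 as the single bond between them. C8-C9 drops to a single bond, C1-C3 drops to a single bond, and C9-C1 rises to a double bond. In the alkyne, C6-C5 is the triple bond; in the product it is a double bond.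

At the ring ends that take up the alkyne, C8 bears a hydrogen and stands next to the carbonyl carbon, while C3 bears a hydrogen and stands next to the ring oxygen. C9 bears a hydrogen. C1 bears the methyl group and is bonded to C3. The alkyne is terminal: C6 bears its hydrogen and C5 bears the tert-butyl group. C6, the end with the hydrogen, is the carbon that bonds to C8; C5, the end with the tert-butyl group, is the carbon that bonds to C3.

New in the product is an all-carbon six-membered ring running through C8, C6, C5, C3, C1 and C9, with the carbonyl carbon and the ring oxygen forming a two-atom bridge between C8 and C3. C8 now bears its hydrogen, the carbonyl carbon, C9 and C6; C3 bears its hydrogen, the ring oxygen, C1 and C5.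

Barriers from the separated molecules, in electronic energy, in the gas phase, on geometries optimised at B3LYP-D3(BJ)/def2-SVP. This step's barrier is 24.3 kcal/mol at M06-2X/def2-TZVP and 23.7 kcal/mol at ωB97M-V/def2-TZVP: it moves by -0.6 kcal/mol. Its class, 30 steps computed alike, has a median of -0.6 kcal/mol for that change, with eight of ten from -1.0 kcal/mol to -0.2 kcal/mol: this step lies inside that span. What to allow for on a next step of this class computed alike: 0.4 kcal/mol around the barrier at M06-2X/def2-TZVP with the class's median added, as in eight of ten or more of these steps. For this step too the sum came within the allowance: 23.7 kcal/mol, 0.0 kcal/mol from its barrier at ωB97M-V/def2-TZVP; taken as it is, the barrier at M06-2X/def2-TZVP misses that at ωB97M-V/def2-TZVP by 0.6 kcal/mol; this step is one of the 30 steps counted.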